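`C[C:3](=[CH2:7])[O:2][CH2:5]/[CH:6]=[CH:1]/c1ccccc1`

Which bonds change when the ether below rearranges to a ketone, and how high is the barrier of that step?

Start with the ether oxygen O2, which carries two carbon groups. One is C3, a carbon that also bears a methyl group and is double-bonded to the methylene end C7, so O2 stands directly on an alkene. The other is the methylene C5, which is joined to C6; C6 is double-bonded to C1, and C1 bears the phenyl ring. The reaction as drawn is `C[C:3](=[CH2:7])[O:2][CH2:5]/[CH:6]=[CH:1]/c1ccccc1>>C[C:3]([CH2:7][C@@H:1](c1ccccc1)[CH:6]=[CH2:5])=[O:2]`. This is a Claisen rearrangement of an allyl vinyl ether.

Read along the chain, the reactant has C7, C3, O2, C5, C6 and C1 in a row, with a carbon-carbon double bond at each end of the row and the single bond O2-C5 in the middle. The product holds a ketone at C3, with the methyl group still on it, and C7 is now a methylene between C3 and C1. The two ends of the row have become bonded: C7-C1 forms. O2-C5 breaks, and O2 stays on C3 alone. C3-O2 rises to a double bond, which gives the ketone, and C7-C3 drops to a single bond. In the allyl part, C5-C6 rises to a double bond and C6-C1 drops to a single bond, so the alkene has shifted and C5 ends as a terminal methylene. C1 now holds the phenyl ring, a hydrogen, C7 and C6: four different groups, so C1 is a stereocentre in the product. One bond forms, one breaks and four others change order, all in the same step. At the saddle point of this step the reacting atoms form a ring of six atoms, and its shape is a boat.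

Energies are electronic, at B3LYP-D3(BJ)/def2-SVP; the barrier is counted from the minimum at the reactant end of the path; each number in a solvent rests on single points at the gas-phase geometries and is set against the gas phase; 0.5 kcal/mol or less counts as about the same. For this rearrangement the calculation gives a barrier of 28.3 kcal/mol in the gas phase. In the conductor-like model acetonitrile lowers the barrier by 1.6 kcal/mol and toluene lowers it by 0.9 kcal/mol. In SMD acetonitrile lowers the barrier by 0.8 kcal/mol and toluene lowers it by 0.3 kcal/mol: the second counts as about the same as in the gas phase. The two continuum models part most for acetonitrile: SMD gives a barrier 0.8 kcal/mol higher than the conductor-like model. Charges are IAO charges. The labelled atoms are C7, C3, O2, C5, C6 and C1 of the chain as drawn: at them C7-C1 forms, O2-C5 breaks, C3-O2 rises to a double bond, C5-C6 rises to a double bond, C7-C3 drops to a single bond and C6-C1 drops to a single bond. The labelled atoms bear 0.19 e more charge, whatever its sign, at the transition state than at the reactant end of the path. Of every 100 steps computed alike whose labelled atoms bear over 0.10 e more charge, signs aside, at the transition state, acetonitrile in the conductor-like model lowers the barrier in 64, leaves it about the same in 21 and raises it in 15: this step is one of the 64 with the lower barrier; in SMD acetonitrile lowers this step's barrier.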